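Bonds to track in `O=[C:6]1[CH2:1]/[C:9](=C\c2ccncc2)[O:7]1>>O=[C:6]=[CH2:1].C(c1ccncc1)=[C:9]=[O:7]`: C1-C9 breaks and C6-O7 breaks.

As drawn, from left to right, this step is a [2+2] cycloreversion of a 4-alkylidene beta-lactone to two ketenes.

The reactant `O=[C:6]1[CH2:1]/[C:9](=C\c2ccncc2)[O:7]1` has a four-membered ring made of C6, C1, C9 and O7. C6 is a carbonyl carbon, bonded to the ring oxygen O7 and to C1. C1 is a methylene carbon with two hydrogens, lying between C6 and C9. C9 carries no hydrogen: it is bonded to O7 and C1 and has an exocyclic double bond to a methine carbon. That methine carbon bears a pyridine ring, attached at the ring position opposite the nitrogen. C1-C9 and C6-O7 are opposite sides of the four-membered ring, with one fragment holding C6 and C1 and the other holding C9 and O7. In the fragment `[CH2:1]=[C:6]=O`, C1-C6 rises to a double bond, and C1 is a methylene end. In the fragment `[O:7]=[C:9]=Cc1ccncc1`, O7-C9 rises to a double bond, O7 is a terminal oxygen, and C9 stands between O7 and the methine carbon.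

No structure was relaxed in a solvent model: each such model acts on the gas-phase geometries as they are; every barrier is taken from the reactant at its lowest located minimum; the barriers told here are electronic energies, all at B3LYP-D3(BJ)/def2-SVP.

The barrier of this step is 47.5 kcal/mol in the gas phase, 41.6 kcal/mol in a conductor-like polarizable continuum model of acetonitrile, a shift of -5.9 kcal/mol with the change of medium.

Among the steps counted for the class, 55 in all, the shifts centre on a median of -4.7 kcal/mol, with eight of ten inside -7.1 kcal/mol to -2.9 kcal/mol; this step, itself counted, lies within that span.

Where a further step of this class comes in, take 4.7 kcal/mol off the value in the gas phase, and the result estimates that step's barrier in the conductor-like model of acetonitrile; the margin on that is 2.4 kcal/mol (so far does the span reach from its median); such a margin leaves the continuum model's own error aside; at 2.4 kcal/mol the margin is over half of the median's 4.7 kcal/mol: the rule says which way the barrier shifts rather than how far.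

With this step's own numbers the rule reads 47.5 kcal/mol less 4.7 kcal/mol, or 42.8 kcal/mol, and the calculation in the conductor-like model of acetonitrile has 41.6 kcal/mol; the two lie 1.2 kcal/mol apart, inside the margin; had nothing been taken off, 5.9 kcal/mol would lie between the two.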